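The forecaster could see the structures, the bonds that change, the level, the medium and the question, and we start where it started. It could see no number from the calculation: no energy, no length, no bond order. Let us put on the board what it saw: `Br[c:7]1[cH:3][cH:2]o[cH:4]1.c1coc([CH:8]=[O:1])n1>>Br[C:7]1=[CH:3][C@H:2]2O[C@@H:4]1[C@@H:8](c1ncco1)[O:1]2`.

The step drawn here, read from left to right, is a hetero-Diels-Alder reaction of a diene with a heterodienophile.

Let us name the actors: partner A is `Br[c:7]1[cH:3][cH:2]o[cH:4]1`, which bears C2, C3, C4 and C7, and partner B is `[O:1]=[CH:8]c1ncco1`, which bears O1 and C8. We read the drawing slowly. Partner A is a ring of five atoms, with its oxygen between C2 and C4 and a bromine on C7. Partner B carries an aldehyde group, with C8 doubly bonded to O1, on a ring of five atoms of its own. Two bonds form: C4-C8 and C2-O1. C8-O1, C4-C7 and C3-C2 drop to single bonds, and C7-C3 rises to a double bond. At the transition state the reacting atoms form a ring of six atoms, and the path is the endo one.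

Now we follow the forecaster. The forecaster reasoned that partner A would have to give up the stabilization of its ring. The forecaster judged the carbonyl group of partner B to be a weak dienophile. The forecaster thought the step would be close to thermoneutral. Both points should push the barrier up. The forecaster reasoned that C4 would attack the electrophilic carbon C8. It expected C4-C8 to be the shorter of the two forming bonds. It expected C2-O1 to stay the longer one because O1 would be the donor end of the polarized carbonyl. The forecaster inferred that a step close to thermoneutral should place the transition state in the middle of the path.

We turn to the calculation, and we begin with the frontier orbitals of the two partners, where the gap from the HOMO of partner A to the LUMO of partner B at B3LYP-D3(BJ)/def2-SVP, 4.2 eV, is smaller than the gap from the HOMO of partner B to the LUMO of partner A at B3LYP-D3(BJ)/def2-SVP, 7.4 eV. Energies come next, and we fix our bookkeeping for them. Unless something else is named, barriers are counted from the separated molecules and given in electronic energy, in the gas phase, at ωB97M-V/def2-TZVP//B3LYP-D3(BJ)/def2-SVP.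

What does it cost to distort the two partners into the shapes they take at the saddle point, and what do they pay back to each other there? The 29.7 kcal/mol of electronic energy to distort partner A, the 17.9 kcal/mol of electronic energy to distort partner B and the electronic interaction energy of -27.4 kcal/mol between them add up to the barrier of 20.2 kcal/mol in electronic energy above the separated molecules at B3LYP-D3(BJ)/def2-SVP in the gas phase. Between the two partners, the electronic distortion energy of partner B at B3LYP-D3(BJ)/def2-SVP in the gas phase, 17.9 kcal/mol, is smaller than that of partner A, 29.7 kcal/mol.

One check on the surroundings: at B3LYP-D3(BJ)/def2-SVP, in electronic energy, the SMD (solvation model based on density) continuum model of acetonitrile in place of the gas phase moves the barrier, counted from the separated molecules, by 0.5 kcal/mol: the two values count as about the same.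

How high is the saddle point? Keeping the structures of the saddle point and of the minima on both sides as B3LYP-D3(BJ)/def2-SVP gave them, the barrier in electronic energy above the separated molecules in the gas phase is 20.2 kcal/mol at B3LYP-D3(BJ)/def2-SVP, 27.7 kcal/mol at B3LYP/6-31G(d), 18.6 kcal/mol at M06-2X/6-31G(d), 21.5 kcal/mol at M06-2X/def2-TZVP and 20.4 kcal/mol at ωB97M-V/def2-TZVP. The blind forecast of 27.0 kcal/mol for the barrier in electronic energy above the separated molecules at ωB97M-V/def2-TZVP//B3LYP-D3(BJ)/def2-SVP in the gas phase lies 6.6 kcal/mol over the calculated value.

What do the two sides of the arrow do, set against each other? We find a reaction energy that comes to -1.1 kcal/mol between the separate, relaxed molecules of the two sides, in electronic energy at ωB97M-V/def2-TZVP//B3LYP-D3(BJ)/def2-SVP in the gas phase.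

Now the geometry of the saddle point, one forming bond at a time. The optimised structure has C4-C8 measuring 1.91 Å at the transition state. The forecast of 2.05 Å for C4-C8 is 0.14 Å longer than the calculated value and counts as a hit. At the oxygen end of the new ring we find C2-O1 measuring 1.94 Å. The forecast of 2.32 Å for C2-O1 is 0.38 Å longer than the calculated value. We set beside these C4-C8 measuring 1.58 Å at the product end of the path and C2-O1 measuring 1.45 Å.

For the progress of the bonds we switch from lengths to bond orders, and the bond orders are of Wiberg's kind, in the IAO basis and the charges are IAO charges, at B3LYP-D3(BJ)/def2-SVP. The two forming bonds show a bond order of 0.56 for C4-C8 at the transition state and a bond order of 0.41 for C2-O1. Around the ring of partner A we read a bond order of 1.57 for C7-C3, a bond order of 1.17 for C4-C7 and a bond order of 1.23 for C3-C2. The carbonyl group of partner B shows a bond order of 1.32 for C8-O1.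

Along the path the bonds change in one stage. C4-C8 has covered 61% of the way to its product bond order at the transition state, and C2-O1 has covered 45% of the way to its product bond order. On average the two forming bonds stand at 53% of their change in bond order, with a synchronicity of 0.85 at the transition state.

Where the saddle point stands on the path is the remaining question: the blind forecast that the transition state would be central holds: this is a central transition state.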